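Two small molecules carry the whole case, and the drawing of each already shows an asymmetry. In `CS(=O)(=O)[N:1]=[N+:8]=[N-:3]` the methanesulfonyl group sits on N1, at one end of the three-nitrogen chain; N8 stands in the middle, and N3 is the free end with nothing attached. In `C/[CH:9]=[CH:7]\CO` the double bond joins C9, which bears the methyl group, to C7, which bears the hydroxymethyl group. Neither molecule reads the same from both ends.

A five-membered ring can close across the double bond by joining the two outer nitrogens to the two carbons, and the labels allow two pairings. Path 1 joins the sulfonyl-bearing N1 to the methyl-bearing C9 and the free end N3 to C7: `CS(=O)(=O)[N:1]=[N+:8]=[N-:3].C/[CH:9]=[CH:7]\CO>>CS(=O)(=O)[N:1]1[N:8]=[N:3][C@H:7](CO)[C@@H:9]1C`. Path 2 exchanges the pairs, with N1 joined to C7 and N3 joined to C9: `CS(=O)(=O)[N:1]=[N+:8]=[N-:3].C/[CH:9]=[CH:7]\CO>>CS(=O)(=O)[N:1]1[N:8]=[N:3][C@@H:9](C)[C@H:7]1CO`. The new bonds on path 1 are N1-C9 and N3-C7; those on path 2 are N1-C7 and N3-C9. On either path C9-C7 drops to a single bond and N1-N8 drops to a single bond. The two products share the ring and the sulfonyl group on N1. They differ in the neighbour of N1: the methyl-bearing carbon in the product of path 1, the hydroxymethyl-bearing carbon in that of path 2.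

Three questions stay open at this point. How far has each new bond come at the transition state of each path? How high is each barrier? And do the two transition states differ in anything beyond that barrier?

For the measure of progress used below, the bond orders are of Wiberg's kind, in the IAO basis, at B3LYP-D3(BJ)/def2-SVP. Path 1 reaches a transition state in which the reacting atoms form a ring of five atoms. At that point N1-C9 has made 28% of its change in bond order at the transition state of path 1, and N3-C7 has made 36% of its change in bond order. Path 2 also has a ring of five reacting atoms at its transition state. There N1-C7 has made 29% of its change in bond order at the transition state of path 2, and N3-C9 has made 35% of its change in bond order. Placed along the reaction as a whole, the transition state is early in both paths.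

With both transition states described, the energies come next, and unless something else is named, barriers are counted from the separated molecules and given in electronic energy, in the gas phase, at ωB97M-V/def2-TZVP//B3LYP-D3(BJ)/def2-SVP. Between the two paths, from path 2 to path 1 the barrier in electronic energy above the separated molecules at ωB97M-V/def2-TZVP//B3LYP-D3(BJ)/def2-SVP in the gas phase goes up by 1.1 kcal/mol, from 14.9 kcal/mol to 16.0 kcal/mol. On this gap, path 2 is favoured over path 1, of the paths computed.

Do the two transition states part ways in how far their forming bonds have come? The two paths are about the same in the mean share of their change in bond order that the two forming bonds have made and the synchronicity, all at the transition state.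

The two products remain to be compared, with their different neighbours of N1. For these two ring products, the reaction energy in electronic energy between the separate, relaxed molecules of the two sides at ωB97M-V/def2-TZVP//B3LYP-D3(BJ)/def2-SVP in the gas phase on path 1, -34.6 kcal/mol, is higher than that on path 2, -38.1 kcal/mol.

Does the gap between the barriers depend on the method? The barrier in electronic energy above the separated molecules at B3LYP-D3(BJ)/def2-SVP in the gas phase on path 2, 6.0 kcal/mol, is lower than that on path 1, 8.8 kcal/mol.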